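`C[C:5]#[N+:6][S-:2].COC[C:8]#[N:7]>>COC[c:8]1[s:2][n:6][c:5](C)[n:7]1`

`FC(F)(F)[C:5]#[N+:6][S-:2].COC[C:8]#[N:7]>>COC[c:8]1[s:2][n:6][c:5](C(F)(F)F)[n:7]1`

Taken from left to right as drawn, the one reaction is a 1,3-dipolar cycloaddition of a nitrile sulfide to a cyano group and so is the other.

The single change between the two reactions is the group on C5: a methyl group in the methyl member, a trifluoromethyl group in the trifluoromethyl member. On the left-hand side of each reaction stand two separate molecules. One is the nitrile sulfide, in which C5 is triply bonded to N6 and N6 carries the terminal atom S2, with a formal positive charge on N6 and a formal negative charge on S2. The other, identical in both members, is a nitrile: its cyano group consists of C8 triply bonded to N7, and a methoxymethyl group stands on C8. On the right-hand side stands a single neutral molecule, a five-membered ring of S2, N6, C5, N7 and C8. It has two bonds that the left-hand side lacks: C5-N7 and S2-C8 form. No link between two atoms is gone; C5-N6 and N7-C8, triple bonds on the left-hand side, stand as ring bonds on the right-hand side. C5 is one of the atoms whose bonds change, and the varied group is attached directly to it on both sides.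

Both reaction energies are defined alike: the difference between the separate, relaxed molecules of the two sides, with the left-hand side subtracted; what is compared throughout is the electronic reaction energy at B3LYP-D3(BJ)/def2-SVP; reaction energies are ranked with their signs, the more negative being the lower, and not ranked at 1.0 kcal/mol or less apart; structures are not part of the comparison: reactants and products are the gas-phase ones in both media.

In the gas phase the reaction energy of the methyl member is -53.5 kcal/mol and that of the trifluoromethyl member -61.5 kcal/mol: the trifluoromethyl member is lower in reaction energy by 8.0 kcal/mol.

In a conductor-like polarizable continuum model of toluene the methyl member shows a reaction energy of -49.6 kcal/mol, the trifluoromethyl member one of -60.2 kcal/mol; the trifluoromethyl member's reaction energy is the lower of the two, by 10.6 kcal/mol.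

The trifluoromethyl member's reaction energy less the methyl member's equals the energy of an exchange on paper, in which the trifluoromethyl member's reaction runs forwards and the methyl member's backwards.

Between the gas phase and the conductor-like model of toluene the shifts in reaction energy are +3.9 kcal/mol for the methyl member, +1.3 kcal/mol for the trifluoromethyl member; the difference reads -8.0 kcal/mol in the gas phase and -10.6 kcal/mol in the conductor-like model of toluene and so changes by 2.6 kcal/mol.

For 40 pairs from 30 reactions of the class, by size, reaction energies shift by 2.3 kcal/mol in the median and differences change by 0.7 kcal/mol; eight in ten differences change by no more than 1.6 kcal/mol; a lower member is named in the gas phase in 32 pairs; in the conductor-like model of toluene that member stays lower in 30, gives way in none, and the call is too close in 2; that count includes this pair.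

For one more pair from the class, take the difference as it stands in the gas phase and use that value in the conductor-like model of toluene: eight pairs out of ten stay within 1.6 kcal/mol; in 30 of the 32 ranked pairs the lower member stays the same; single reaction energies are shifted at least twice as much, 2.3 kcal/mol against 0.7 kcal/mol in the median; whether the continuum model is right in itself, these counts do not say.

Held against that rule, this pair's difference changes by 2.6 kcal/mol, outside the rule's 1.6 kcal/mol; in the gas phase as in the conductor-like model of toluene, the lower reaction energy belongs to the trifluoromethyl member.

How often such an estimate holds was counted on some computed cases of the class; for further cases it may hold less often.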